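How far have the two carbon-sulfur bonds of this ring stretched by the saddle point, and how high is that saddle point? The step as drawn: `C[C:4]1=[CH:9][CH2:5][S:1](=O)(=O)[CH2:3][CH:2]=[C:8]1C(F)(F)F>>C/[C:4]([CH:9]=[CH2:5])=[C:8](\C(F)(F)F)[CH:2]=[CH2:3].O=[S:1]=O`. As drawn, from left to right, this step is a cheletropic loss of sulfur dioxide from a 2,7-dihydrothiepine 1,1-dioxide to a hexa-1,3,5-triene whose middle double bond is cis along the chain. In the triene that forms, the chain runs cis through the middle double bond, so the two other groups on that bond, one of them a methyl group, stand cis to each other; whether the bond is labelled E or Z depends only on the priority ranks of its groups.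

Reading the drawing first. The reactant is a seven-membered ring. S1 carries two oxygens and sits between the methylene carbons C3 and C5. C5 is attached to C9, and C9 is double-bonded to C4, which bears the methyl group. C3 is attached to C2, and C2 is double-bonded to C8, which bears the trifluoromethyl group. C4 and C8 are joined by a single bond. Two bonds have to break, C5-S1 and C3-S1, and sulfur dioxide leaves. The carbon chain reorganises in the same step: C5-C9, C2-C3 and C4-C8 rise to double bonds, while C9-C4 and C8-C2 drop to single bonds. So the two sulfur-bearing carbons have different surroundings. Do the two bonds to sulfur stretch alike? Where between reactant and product does the saddle point lie?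

For reference, the computed ring has a C5-S1 distance of 1.84 Å at the reactant end of the path and a C3-S1 distance of 1.85 Å. The optimised saddle point has C5-S1 at 2.51 Å and C3-S1 at 2.31 Å at the transition state. Charges are IAO charges and bond orders are Wiberg bond orders in the IAO basis, at B3LYP-D3(BJ)/def2-SVP. The bond order of C5-S1 at the transition state, 0.20, is smaller than that of C3-S1, 0.30. C5-S1 stands at 73% of its change in bond order at the transition state, and C3-S1 stands at 60% of its change in bond order. The two breaking bonds have made 67% of their change in bond order on average.

What about the carbon chain? The three bonds that end up double stand at C5-C9 with a bond order of 1.59, C2-C3 with a bond order of 1.49 and C4-C8 with a bond order of 1.44. The two that end up single stand at C9-C4 with a bond order of 1.28 and C8-C2 with a bond order of 1.31.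

And the charge on the atoms that separate? For S1 the calculation has 1.91 e on S1 at the reactant end of the path, then 1.47 e on S1 at the transition state. C5 shows -0.44 e on C5 at the reactant end of the path, then -0.29 e on C5 at the transition state. C3 shows -0.44 e on C3 at the reactant end of the path, then -0.34 e on C3 at the transition state.

Placing this on the path: the saddle point is late, and the path runs in one stage.

Now the height of the climb. Energies are given in electronic energy at ωB97M-V/def2-TZVP//B3LYP-D3(BJ)/def2-SVP in the gas phase, unless something else is named, and a barrier is counted from the reactant at its lowest located minimum. How much does the number depend on the functional? On the geometries optimised at B3LYP-D3(BJ)/def2-SVP, the saddle point's and those of the minima on both sides, the barrier in electronic energy above the reactant at its lowest located minimum in the gas phase comes to 23.5 kcal/mol at B3LYP-D3(BJ)/def2-SVP, 24.3 kcal/mol at B3LYP/6-31G(d), 37.5 kcal/mol at M06-2X/def2-TZVP, 34.8 kcal/mol at ωB97X-D/6-311+G(d,p) and 40.3 kcal/mol at ωB97M-V/def2-TZVP.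

What does a continuum medium do? At B3LYP-D3(BJ)/def2-SVP, in electronic energy, the SMD (solvation model based on density) continuum model of acetonitrile in place of the gas phase raises the barrier, counted from the reactant at its lowest located minimum, by 1.2 kcal/mol. Then toluene: at B3LYP-D3(BJ)/def2-SVP, in electronic energy, the SMD (solvation model based on density) continuum model of toluene in place of the gas phase moves the barrier, counted from the reactant at its lowest located minimum, by 0.5 kcal/mol, which counts as about the same.

Where does the step end? The calculation closes it with a 27.3 kcal/mol reaction energy in electronic energy between the separate, relaxed molecules of the two sides at ωB97M-V/def2-TZVP//B3LYP-D3(BJ)/def2-SVP in the gas phase.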